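In `COC(=O)C[C:4](COC/[CH:8]=[CH:2]/[CH:9]=[CH2:7])=[CH2:5]>>COC(=O)C[C@@:4]12COC[C@H:8]1[CH:2]=[CH:9][CH2:7][CH2:5]2`, C4 is the inner carbon of a terminal alkene. Its double bond runs to C5, a methylene end that carries two hydrogens and nothing else. C4 also bears two methylene groups: one carries the methyl ester group, and the other is attached to the ether oxygen. The ester group stands one carbon away from C4, and none of its atoms takes part in a bond that changes. On the other side of the oxygen, a second methylene is attached to C8, one end of the diene. The diene runs C8, C2, C9, C7, with double bonds drawn at C2-C8 and C7-C9 and a single bond drawn at C9-C2. C2 and C9 each carry one hydrogen, and C7 is the unsubstituted methylene end of the diene. Diene and alkene belong to one molecule, and three atoms, methylene, oxygen and methylene, link C4 to C8.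

Which bonds can the ends of these two units make? The step is an intramolecular Diels-Alder reaction, with the alkene adding across the ends of the diene. The new bond C8-C4 closes a ring of five atoms: C8, C4, the two methylenes and the oxygen. The new bond C7-C5 closes a ring of six carbons: C4, C5, C7, C9, C2 and C8. Two bonds form and none breaks. The three carbon-carbon double bonds of the reactant give way to one in the product: C9-C2 rises to a double bond, while C7-C9, C2-C8 and C5-C4 each drop to a single bond. The product `COC(=O)C[C@:4]12[CH2:5][CH2:7][CH:9]=[CH:2][C@@H:8]1COC2` is bicyclic: a five-membered cyclic ether shares the C8-C4 bond with a cyclohexene ring. C4 is a quaternary ring-fusion carbon that carries the methylene of the ester arm, and C8 is a ring-fusion carbon with one hydrogen. The shape of the transition state is trans.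

Energies are electronic, at B3LYP-D3(BJ)/def2-SVP; the barrier is counted from the minimum at the reactant end of the path; each number in a solvent rests on single points at the gas-phase geometries and is set against the gas phase; 0.5 kcal/mol or less counts as about the same. The calculation gives this step a barrier of 17.3 kcal/mol in the gas phase. Acetonitrile lowers the barrier by 0.3 kcal/mol in the conductor-like model and lowers it by 0.5 kcal/mol in SMD: both count as about the same as in the gas phase. Toluene lowers the barrier by 0.1 kcal/mol in the conductor-like model and lowers it by 0.3 kcal/mol in SMD: both count as about the same as in the gas phase. Acetonitrile and toluene leave the barrier about where the other does, 0.2 kcal/mol apart, both in the conductor-like model. By charge is meant the IAO charge. The labelled atoms are the diene carbons C8, C2, C9 and C7 and the alkene carbons C4 and C5, and at them C7-C5 and C8-C4 form, C9-C2 rises to a double bond, and C7-C9, C2-C8 and C5-C4 each drop to a single bond. Signs aside, the labelled atoms bear about as much charge at the transition state as at the reactant end of the path. Of every 100 steps computed alike whose labelled atoms bear about as much charge, signs aside, at the transition state, acetonitrile in the conductor-like model lowers the barrier in 46, leaves it about the same in 36 and raises it in 18: this step is one of the 36 with about the same barrier; in SMD acetonitrile leaves this step's barrier about the same.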